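Start from the drawing: `C/[CH:6]=[CH:9]/[CH2:5][O:3]/[CH:4]=[CH:1]/c1ccc(F)cc1>>C[C@@H:6]([CH:9]=[CH2:5])[C@H:1](c1ccc(F)cc1)[CH:4]=[O:3]`. C6 carries a methyl group and is double-bonded to C9. C1 carries a fluorophenyl group and is double-bonded to C4. O3 links C4 to the methylene carbon C5, and C5 is joined to C9.

What has to change? C1-C6 forms and O3-C5 breaks. C4-O3 rises to a double bond and C5-C9 rises to a double bond, while C1-C4 drops to a single bond and C9-C6 drops to a single bond. The reacting atoms form a ring of six atoms at the transition state, and that ring is a boat. As drawn, from left to right, this step is a Claisen-type [3,3]-sigmatropic rearrangement of an allyl vinyl or allyl aryl ether, sulfide or amine.

What might one expect from these structures alone? The forecaster reasoned that the boat would bring the two pi systems face to face and that it would put the methyl group in close contact with the fluorophenyl group. The forecaster expected a boat penalty on the barrier. The fluorophenyl group on C1 should stabilise charge or radical character at that carbon. The forecaster expected O3-C5 to break first. The forecaster reasoned that O3 should gain stabilisation as the carbonyl forms. The forecaster thought C1-C6 would form later between two substituted carbons. The forecaster reasoned that the step would be exothermic and that the transition state should be early for that reason. The forecaster expected one stage through a single saddle with no intermediate.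

Every one of those claims needs testing. Energies are given in electronic energy at B3LYP-D3(BJ)/def2-SVP in the gas phase and a barrier is counted from the minimum at the reactant end of the path, unless something else is named. By bond order is meant the Wiberg bond order in the IAO basis, by charge the IAO charge.

Where does the transition state lie? 39% of the stretch of the path in which the bonds change lies before the transition state. The blind forecast that the transition state would be early does not hold: judged by how far the bond changes have come at the transition state, 46% on average (under 40% early, over 60% late), the transition state is central; the per cent of the stretch says where it lies on the way, which is another measure.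

What do C1-C6 and O3-C5 measure at the top of the climb? 39% of the way along the stretch of the path in which the bonds change, the electronic energy at B3LYP-D3(BJ)/def2-SVP in the gas phase lies 26.7 kcal/mol above the minimum at the reactant end of the path; C1-C6 measures 2.53 Å (bond order 0.23), O3-C5 measures 2.09 Å (0.30).

How high is that top? The computed climb comes to a 33.9 kcal/mol barrier above the minimum at the reactant end of the path, in electronic energy at ωB97M-V/def2-TZVP//B3LYP-D3(BJ)/def2-SVP in the gas phase, set beside a 26.7 kcal/mol barrier above the minimum at the reactant end of the path, in electronic energy at B3LYP-D3(BJ)/def2-SVP in the gas phase. The blind forecast of 33.0 kcal/mol for the barrier in electronic energy above the minimum at the reactant end of the path at B3LYP-D3(BJ)/def2-SVP in the gas phase turned out 6.3 kcal/mol too high.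

Do C1-C6 and O3-C5 change together or one after the other? The blind forecast that O3-C5 would change before C1-C6 along the path holds: along the path C1-C6 lags behind O3-C5. O3-C5 is half changed at 28% of the stretch of the path in which the bonds change, and C1-C6 is half changed at 62% of that stretch.

Now the shape of the path. The blind forecast that the path would run in one stage holds: along the path the bonds change in one stage.

Is anything left of O3-C5 near the close of the stretch, and what of C1-C6? 98% of the way along the stretch of the path in which the bonds change, the electronic energy at B3LYP-D3(BJ)/def2-SVP in the gas phase lies 5.9 kcal/mol above the minimum at the reactant end of the path; C1-C6 measures 1.71 Å (bond order 0.86), O3-C5 measures 2.63 Å (0.01).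

From the point at 98% of that stretch the energy has 16.1 kcal/mol yet to fall to the minimum at the product end of the path. The calculation gives a -10.2 kcal/mol reaction energy between the minima at the two ends of the path, in electronic energy at B3LYP-D3(BJ)/def2-SVP in the gas phase.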